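`CO/[CH:3]=[CH:5]/[CH:6]=[CH2:4].O=C/[CH:1]=[CH:2]/Cl`

Before any number is quoted, what has to happen to the atoms? C4-C2 forms and C3-C1 forms, joining the diene `[CH2:4]=[CH:6]/[CH:5]=[CH:3]/OC` to its partner `O=C/[CH:1]=[CH:2]/Cl`. C4-C6 drops to a single bond, C5-C3 drops to a single bond, C2-C1 drops to a single bond, and C6-C5 rises to a double bond. With labels the step is `CO/[CH:3]=[CH:5]/[CH:6]=[CH2:4].O=C/[CH:1]=[CH:2]/Cl>>CO[C@@H:3]1[CH:5]=[CH:6][CH2:4][C@@H:2](Cl)[C@@H:1]1C=O`. C3 bears the methoxy group, C1 the aldehyde group and C2 the chlorine. The reacting atoms form a ring of six atoms at the transition state, which is endo with the diene s-cis.

How high is the barrier? A sceptic has to ask a second thing at once: a barrier in which energy, by which method, and counted from where? The convention comes before anything else: the level is ωB97M-V/def2-TZVP//B3LYP-D3(BJ)/def2-SVP in the gas phase and the energies are given in electronic energy, unless something else is named; a barrier is counted from the separated molecules. Under that convention the saddle point has a barrier in electronic energy above the separated molecules at ωB97M-V/def2-TZVP//B3LYP-D3(BJ)/def2-SVP in the gas phase that comes to 15.4 kcal/mol.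

Is that the one starting point available? What does the count give when it begins where the two molecules already lie side by side? For that start the calculation finds a barrier in electronic energy above the complex of the two partners at ωB97M-V/def2-TZVP//B3LYP-D3(BJ)/def2-SVP in the gas phase that comes to 16.1 kcal/mol. How far apart do the two zeros lie at the level that supplied the geometries? There, counted from the complex of the two partners the barrier in electronic energy at B3LYP-D3(BJ)/def2-SVP in the gas phase is 3.6 kcal/mol higher than counted from the separated molecules. The depth of the complex is no sharp number here: in a double-zeta basis close partners borrow each other's basis functions, and that lowers both the complex and the transition state by a few kcal/mol against the separated molecules.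

What does the same saddle point give when the geometries stay fixed and only the method of the energy is exchanged? Set side by side, keeping the structures of the saddle point and of the minima on both sides as B3LYP-D3(BJ)/def2-SVP gave them, the barrier in electronic energy above the separated molecules in the gas phase is 8.1 kcal/mol at B3LYP-D3(BJ)/def2-SVP, 12.7 kcal/mol at B3LYP-D3(BJ)/def2-TZVP, 10.9 kcal/mol at M06-2X/6-31G(d), 14.9 kcal/mol at M06-2X/def2-TZVP and 15.4 kcal/mol at ωB97M-V/def2-TZVP. Each of these can also be stated as a shift against the geometry's own level. For the change of basis alone, in electronic energy in the gas phase, the change from B3LYP-D3(BJ)/def2-SVP to B3LYP-D3(BJ)/def2-TZVP//B3LYP-D3(BJ)/def2-SVP raises the barrier, counted from the separated molecules, by 4.6 kcal/mol. With the other functional, in electronic energy in the gas phase, the change from B3LYP-D3(BJ)/def2-SVP to M06-2X/6-31G(d)//B3LYP-D3(BJ)/def2-SVP raises the barrier, counted from the separated molecules, by 2.7 kcal/mol. In its triple-zeta form, in electronic energy in the gas phase, the change from B3LYP-D3(BJ)/def2-SVP to M06-2X/def2-TZVP//B3LYP-D3(BJ)/def2-SVP raises the barrier, counted from the separated molecules, by 6.7 kcal/mol.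

What remains to be asked is the medium. Does a continuum around the molecules move the barrier? For acetonitrile in the first model, going from the gas phase to a conductor-like polarizable continuum model of acetonitrile at B3LYP-D3(BJ)/def2-SVP, in electronic energy, moves the barrier, counted from the separated molecules, by 0.3 kcal/mol, which counts as about the same. In the second model, going from the gas phase to the SMD (solvation model based on density) continuum model of acetonitrile at B3LYP-D3(BJ)/def2-SVP, in electronic energy, moves the barrier, counted from the separated molecules, by 0.0 kcal/mol, which counts as about the same. And toluene? In the first of its two models, going from the gas phase to a conductor-like polarizable continuum model of toluene at B3LYP-D3(BJ)/def2-SVP, in electronic energy, moves the barrier, counted from the separated molecules, by 0.1 kcal/mol, which counts as about the same. In the second, going from the gas phase to the SMD (solvation model based on density) continuum model of toluene at B3LYP-D3(BJ)/def2-SVP, in electronic energy, moves the barrier, counted from the separated molecules, by 0.1 kcal/mol, which counts as about the same.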